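The bonds to be made in `COC(=O)C[N+:4](=[CH2:3])[O-:6].CC[C:9]#[C:1]C(C)=O>>CC[C:9]1=[C:1](C(C)=O)[O:6][N:4](CC(=O)OC)[CH2:3]1` are C3-C9 and O6-C1; the drawing marks none as broken outright. In the nitrone `COC(=O)C[N+:4](=[CH2:3])[O-:6]`, C3 is a methylene end joined by a double bond to N4, which carries a formal positive charge, and O6 on N4 carries a formal negative charge. N4 also bears a methylene group attached to the methyl ester group. In the alkyne `CC[C:9]#[C:1]C(C)=O`, C9 and C1 share the triple bond; C9 bears an ethyl group and C1 an acetyl group. The new bonds therefore tie C3 to the ethyl-bearing carbon and O6 to the acetyl-bearing carbon. On the product side, in `CC[C:9]1=[C:1](C(C)=O)[O:6][N:4](CC(=O)OC)[CH2:3]1`, both formal charges are gone and a five-membered ring runs through C1, O6, N4, C3 and C9. C3-N4 drops to a single bond, and C9-C1 ends as a double bond in that ring.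

The step drawn here, read from left to right, is a 1,3-dipolar cycloaddition of a nitrone to an alkyne.

What follows is electronic energy at B3LYP-D3(BJ)/def2-SVP in the gas phase, with each barrier counted from the complex of the two partners, wherever nothing else is named. The charges are IAO charges and the bond orders are of Wiberg's kind, in the IAO basis.

The pairs to watch are C3 with C9 and O6 with C1. 1% into the stretch of the path in which the bonds change, the electronic energy at B3LYP-D3(BJ)/def2-SVP in the gas phase stands at 5.3 kcal/mol above the complex of the two partners; C3-C9 is 2.67 Å long (bond order 0.07), O6-C1 is 2.59 Å long (0.05).

Where does the transition state lie? The transition state is reached at 39% of the stretch of the path in which the bonds change. How high does the path reach at the transition state? The calculation arrives at a barrier that comes to 11.9 kcal/mol above the complex of the two partners, in electronic energy at B3LYP-D3(BJ)/def2-SVP in the gas phase. Beside it stands a barrier that comes to 15.6 kcal/mol above the complex of the two partners, in electronic energy at ωB97M-V/def2-TZVP//B3LYP-D3(BJ)/def2-SVP in the gas phase.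

How far have the bond changes come at that point? Judged by how far the bond changes have come at the transition state, 30% on average (under 40% early, over 60% late), the transition state is early; the per cent of the stretch says where it lies on the way, which is another measure. Which of the two new bonds has come further there? C3-C9 is further along than O6-C1 at the transition state.

Do C3-C9 and O6-C1 change together or one after the other? Along the path C3-C9 changes before O6-C1. C3-C9 is half changed at 45% of the stretch of the path in which the bonds change, and O6-C1 is half changed at 65% of that stretch. The path has a single stage.

The next bonds to look at are C3-C9 and O6-C1. 77% into the stretch of the path in which the bonds change, the electronic energy at B3LYP-D3(BJ)/def2-SVP in the gas phase stands at 6.5 kcal/mol below the complex of the two partners; C3-C9 is 1.59 Å long (bond order 0.90), O6-C1 is 1.84 Å long (0.66). From the point at 77% of that stretch the energy has 37.5 kcal/mol yet to fall to the minimum at the product end of the path. For the whole step, the calculation gives a -44.0 kcal/mol reaction energy between the minima at the two ends of the path, in electronic energy at B3LYP-D3(BJ)/def2-SVP in the gas phase.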